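`[CH2:1]=[NH+:8][CH2-:9].c1cncc(C[C:2]#[CH:5])c1`

Two bonds have to be made, C1-C5 and C9-C2, in the step `[CH2:1]=[NH+:8][CH2-:9].c1cncc(C[C:2]#[CH:5])c1>>c1cncc(C[C:2]2=[CH:5][CH2:1][NH:8][CH2:9]2)c1`. As drawn, no atom leaves either partner. Alongside the two new bonds, C1-N8 drops to a single bond, and C5-C2, a triple bond on the left of the arrow, stands as a double bond on the right. On the left, C1 is a methylene end joined by a double bond to N8, which bears a hydrogen and a formal positive charge. N8 is also joined to C9, a methylene end with a formal negative charge. The other partner is a terminal alkyne: C5 bears the hydrogen, and C2 is bonded to a methylene group that links it to a pyridine ring. On the right, the formal charges are gone and N8 is neutral. The new ring has five atoms: C1, C5, C2, C9 and N8. C2 carries the methylene group and the pyridine ring as its substituent, and C5 keeps its hydrogen. As drawn, from left to right, this step is a 1,3-dipolar cycloaddition of an azomethine ylide to an alkyne.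

Three things remain open from the structures: the place of the transition state, its height and the sequence of the two new bonds. Energies are given in electronic energy at B3LYP-D3(BJ)/def2-SVP in the gas phase and a barrier is counted from the complex of the two partners, unless something else is named. Charges are IAO charges and bond orders are Wiberg bond orders in the IAO basis. The path has a single stage.

Where does the transition state lie on this path? The transition state is reached at 30% of the stretch of the path in which the bonds change. And how far have the bond changes come at that saddle point? Judged by how far the bond changes have come at the transition state, 20% on average (under 40% early, over 60% late), the transition state is early; the per cent of the stretch says where it lies on the way, which is another measure. How high does the transition state stand? The calculation gives a barrier that comes to 5.7 kcal/mol in electronic energy above the complex of the two partners at B3LYP-D3(BJ)/def2-SVP in the gas phase. Beside it stands a barrier that comes to 6.2 kcal/mol in electronic energy above the complex of the two partners at ωB97M-V/def2-TZVP//B3LYP-D3(BJ)/def2-SVP in the gas phase.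

How do C1-C5 and C9-C2 compare at the transition state? At the transition state, C1-C5 and C9-C2 are about equally far along. Do they change together or one after the other along the path? Along the path C1-C5 and C9-C2 change together.

The atoms to watch on the far side of the saddle point are C1 and C5, and C9 and C2: once 52% of the stretch of the path in which the bonds change lies behind, the electronic energy at B3LYP-D3(BJ)/def2-SVP in the gas phase has come to 1.2 kcal/mol below the complex of the two partners; C1-C5 measures 2.25 Å (bond order 0.50), C9-C2 measures 2.22 Å (0.49). By what share of the stretch has each of the new bonds made half of its change? C1-C5 has made half of its change by 53% of the stretch of the path in which the bonds change, and C9-C2 has made half of its change by 53% of that stretch. Staying with C1-C5 and C9-C2, once 98% of the stretch of the path in which the bonds change lies behind, the electronic energy at B3LYP-D3(BJ)/def2-SVP in the gas phase has come to 64.9 kcal/mol below the complex of the two partners; C1-C5 measures 1.66 Å (bond order 0.95), C9-C2 measures 1.61 Å (0.95). The point at 98% of that stretch is not the path's end: its energy stands 11.8 kcal/mol above the minimum at the product end of the path. The step as a whole comes with a reaction energy that comes to -76.7 kcal/mol in electronic energy between the minima at the two ends of the path at B3LYP-D3(BJ)/def2-SVP in the gas phase.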